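Which bonds form and which break? `CC(C)[CH2:11][CH2:4][NH2:3]>>[NH2+:3]=[CH-:4].CC(C)[CH3:11]` is the first reaction. I read it bond by bond. C11-H4 forms. C4-H4 breaks. C4-C11 breaks. That makes two bonds broken and one formed. C4-N3 rises to a double bond: I see it single on the left of the arrow and double on the right.

`C[O:12]/[C:1](N)=[N:2]\[CH3:5]>>C[O:12][CH3:5].N[C:1]#[N:2]` is the second reaction. Same reading, same care. C5-O12 forms. C5-N2 breaks. C1-O12 breaks. Again I count two bonds broken and one formed. C1-N2 rises to a triple bond: I see it double on the left of the arrow and triple on the right.

Now the molecules, one at a time. The first reaction starts from a branched primary amine. I walk along its chain. A branching carbon bears two methyl groups. That carbon is joined to C11. C11 is joined to C4. C4 bears N3, the nitrogen of the amino group. Both C11 and C4 are methylene carbons, and H4 is one of the hydrogens on C4.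

What happens to them? H4 starts on C4 and ends on C11. The chain is cut between C11 and C4. Both breaking bonds meet at C4. I follow C11 to the end: it is now a methyl carbon on the branching carbon, and the product is isobutane. The other end is what is new. C4 keeps its remaining hydrogen, N3 keeps its hydrogens, and the two atoms are joined by a double bond. C4 bears a formal negative charge and N3 a formal positive one. The amine had neither charge. At the transition state C4, H4 and C11 form a ring of three atoms. C4-N3 lies outside that ring.

The second reaction starts from an isourea. I walk around its central carbon. C1 bears O12, the oxygen of a methoxy group. C1 also bears an amino group. C1 is doubly bonded to N2, and N2 bears the methyl carbon C5.

Here the moving part is a whole methyl group. C5 starts on N2 and ends on O12. O12 parts from C1. O12 now holds two methyl groups, and that product is dimethyl ether. C1 and N2 stay joined, the amino group stays on C1, and that product is cyanamide. The breaking bonds of the isourea share no atom. Every hydrogen stays on the atom that held it. All the products here are drawn neutral. At the transition state C1, N2, C5 and O12 form a ring of four atoms.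

I set the two drawings next to each other. In each, one group moves from one atom to another. In each, a carbon-nitrogen bond rises by one order as drawn. They part ways elsewhere. The first reaction moves a lone hydrogen atom, the second a methyl carbon with its hydrogens. The first reaction cuts a carbon-carbon bond, the second a carbon-oxygen bond and a carbon-nitrogen bond. The first reaction ends with formal charges on one product, the second with none. The drawings differ in much else besides.

Holding both in view, I note that one or more of the bonds that form or break in the first reaction end at a hydrogen atom, in the second reaction none does; both start from one molecule and end as more than one; the two are paired because their electronic barriers lie within 5.0 kcal/mol, their heavy atoms within three, they share no molecule and are not of one class.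

I go back to the hydrogens in the drawings. In the amine they sit on both methyl groups, on the branching carbon, on C11, on C4 and on N3. In the isourea they sit on the methyl group of the methoxy oxygen, on C5 and on the amino group.

The level is ωB97M-V/def2-TZVP on geometries from B3LYP-D3(BJ)/def2-SVP in the gas phase throughout; each barrier is counted from the minimum at the reactant end of the path. A frequency calculation at B3LYP-D3(BJ)/def2-SVP gives the zero-point and thermal terms; the temperature is 298.15 K.

The first reaction's barrier in kcal/mol: electronic energy 97.2; with zero-point energy 92.8; enthalpy 93.0; free energy (harmonic, 1 atm) 92.6; free energy (low modes after Grimme, 1 M) 92.6.

From electronic energy to free energy, the second reaction's barrier in kcal/mol reads 96.3 (electronic energy), 93.0 (zero-point energy added), 93.2 (enthalpy), 93.0 (free energy, harmonic, 1 atm), 92.9 (free energy, low modes after Grimme, 1 M).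

A move of the standard state from 1 atm to 1 M changes neither free-energy barrier: one species goes in and one saddle point comes out in each reaction. The low modes' treatment after Grimme moves the first reaction's barrier by 0.0 and the second's by -0.1 kcal/mol in the last step, apart from the standard state.

In electronic energy and in free energy (low modes after Grimme, 1 M) alike the two barriers lie within 1.0 kcal/mol of each other. Zero-point energy gives -1.1, the step to enthalpy 0.0, the step to free energy -0.2 and the last step +0.1 kcal/mol to the first reaction's barrier less the second's: in sum -1.2 kcal/mol, from +0.9 kcal/mol in electronic energy to -0.3 kcal/mol in free energy (low modes after Grimme, 1 M); a plus raises the first reaction's barrier against the second's. The largest of the four parts is that of zero-point energy; among pairs of this kind (a hydrogen at the changing bonds in one reaction alone; both from one molecule to more than one) chosen as this one is, computed alike, in which one step leads at all, it is that step in 81 of every 100. With zero-point energy the first reaction's barrier changes by -4.4 and the second reaction's by -3.3 kcal/mol: the lower step is the first reaction's.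

C4-H4 breaks at the carbon that carries N3, at the amino end of the chain.

Before anything changes the first reaction has thirteen bonds to hydrogen as drawn, the second eight. Above 2,500 cm-1 the first reaction has thirteen modes in the reactant and twelve at the saddle point, the second eight and eight; in both the first count equals the number of bonds to hydrogen atoms; the first reaction has one such mode fewer at its saddle point and one bond to hydrogen that breaks, C4-H4; the second reaction has none fewer and none that breaks. The modes above 2,500 cm-1 move the first reaction's barrier by -4.2 and the second's by +0.7 kcal/mol: the first reaction's part is the lower; all other modes together move the first's by -0.2 and the second's by -4.0 kcal/mol.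

As in 82 of 100 pairs of this kind, the reaction with a hydrogen among the atoms whose bonds form or break has the lower zero-point step; this share is counted over all pairs of the kind, and asks only which zero-point step is the lower.

Stretches of bonds to hydrogen make up the modes above 2,500 cm-1; the first reaction's saddle point has one such stretch fewer than the reactant, that of the bond to hydrogen that breaks, and that stretch's zero-point energy comes off the barrier; all other modes together close again 3.8 kcal/mol of the gap of 4.9 kcal/mol that the modes above 2,500 cm-1 put between the two zero-point steps.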